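The forecaster's first look went to this drawing: `N[NH:8][CH2:7][C@H:5](N)[OH:4]>>N[NH:8][C@H:5](N)[CH2:7][OH:4]`. The forecaster thought at once of a swap, with O4 and N8 trading places across the two carbons.

The drawing itself is easy to read. On the left, C5 carries O4 and an amino group, and C7 is a methylene carbon joined to N8 of a hydrazino group. On the right, N8 sits on C5 and O4 sits on C7, while the amino group stays on C5. C5-N8 and C7-O4 form; C5-O4 and C7-N8 break. The two carbons stay joined throughout.

The forecaster pictured both groups sitting over the middle of the carbon-carbon bond at the transition state. The amino group on C5 should ease the loss of oxygen, since its lone pair could push into that carbon. The forecaster judged N8 a reasonable bridging group. The forecaster judged the hydroxyl oxygen a poor bridging partner. The forecaster reasoned that moving two heteroatoms over one carbon-carbon bond would be costly with nothing to assist it. The forecaster concluded that this cost would still dominate and committed to one figure for the barrier.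

For the geometry, each breaking bond was expected to stretch to about midway between bonded and nonbonded. The forecaster reasoned that C7-N8 would be somewhat longer than C5-O4, with nitrogen the larger atom and the hydrazino group bridging more loosely. The forecaster assumed that the two ends would be of comparable stability and that the two migrations would be nearly synchronous. The transition state was therefore expected to lie centrally.

The first question is what the move costs. Barriers are counted from the minimum at the reactant end of the path; unless something else is named they are given in electronic energy, in the gas phase, at ωB97M-V/def2-TZVP//B3LYP-D3(BJ)/def2-SVP. The calculation assigns the step a 4.2 kcal/mol reaction energy in electronic energy between the minima at the two ends of the path at ωB97M-V/def2-TZVP//B3LYP-D3(BJ)/def2-SVP in the gas phase. At this level the two ends lie somewhat further apart in energy than the forecaster assumed. For the climb itself, on the geometries optimised at B3LYP-D3(BJ)/def2-SVP, the saddle point's and those of the minima on both sides, the barrier in electronic energy above the minimum at the reactant end of the path in the gas phase comes to 92.5 kcal/mol at B3LYP-D3(BJ)/def2-SVP, 97.8 kcal/mol at M06-2X/def2-TZVP and 94.9 kcal/mol at ωB97M-V/def2-TZVP. The blind forecast of 55.0 kcal/mol for the barrier in electronic energy above the minimum at the reactant end of the path at ωB97M-V/def2-TZVP//B3LYP-D3(BJ)/def2-SVP in the gas phase lies 39.9 kcal/mol under the calculated value.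

What do the four changing bonds look like at the top of that climb? The reacting atoms form a ring of four atoms there. On the oxygen side, the optimised structure has C5-O4 at 1.42 Å at the reactant end of the path and C5-O4 at 2.20 Å at the transition state. The forecast of 1.95 Å for C5-O4 is 0.25 Å shorter than the calculated value. On the nitrogen side, the path runs from C7-N8 at 1.45 Å at the reactant end of the path to C7-N8 at 1.90 Å at the transition state. The forecast of 2.05 Å for C7-N8 is 0.15 Å longer than the calculated value and counts as a hit. But the guess that C7-N8 would be longer than C5-O4 at the transition state does not hold.

Now the bonds being made. The saddle point has C5-N8 at 2.17 Å and C7-O4 at 1.94 Å. The path ends with C5-N8 at 1.45 Å at the product end of the path and C7-O4 at 1.41 Å. Oxygen can also be compared across its two partners at the saddle point: C5-O4 at the transition state, 2.20 Å, is longer than C7-O4, 1.94 Å.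

The motion across the top comes with a single imaginary frequency of 857i cm-1. In that motion, C7-O4 makes up 40% of the stretching of the four forming and breaking bonds in the imaginary mode, and C7-N8 makes up 40% of the stretching of the four forming and breaking bonds in the imaginary mode. The path has a single stage.

How far has each bond come? The bond orders are of Wiberg's kind, in the IAO basis and the charges are IAO charges, at B3LYP-D3(BJ)/def2-SVP. For the two bonds being broken, the bond order of C7-N8 at the transition state, 0.43, is larger than that of C5-O4, 0.19. For the two being made, the bond order of C7-O4 at the transition state, 0.38, is larger than that of C5-N8, 0.30. The charges on the two moving atoms belong beside these figures. The calculation places -0.55 e on O4 at the reactant end of the path and -0.76 e on O4 at the transition state. It likewise places -0.31 e on N8 at the reactant end of the path and -0.43 e on N8 at the transition state.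

Counted as progress, C5-O4 has made 82% of its change in bond order, and C7-N8 has made 59% of its change in bond order. On the other pair, C5-N8 has made 28% of its change in bond order, while C7-O4 has made 37% of its change in bond order. Along the path C5-O4 changes before C5-N8, and along the path C5-O4 changes before C7-O4. Over the whole set, the four forming and breaking bonds have made 51% of their change in bond order on average at the transition state. The calculation also assigns the saddle point a synchronicity of 0.75 at the transition state. By these measures the two migrations are less synchronous than the forecaster assumed, with oxygen ahead of nitrogen. The blind forecast that the transition state would be central holds: this is a central transition state.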